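`Clc1ccccc1[C:10]1=[C:3](Cl)[C:2](=[O:5])[C:1](=[O:6])[O:8]1>>[O+:6]#[C-:1].Clc1ccccc1[C:10](=[O:8])[C:3](Cl)=[C:2]=[O:5]`

`CC(=O)c1ccc([C:10]2=[C:3](Cl)[C:2](=[O:5])[C:1](=[O:6])[O:8]2)cc1>>CC(=O)c1ccc([C:10]([C:3](Cl)=[C:2]=[O:5])=[O:8])cc1.[C-:1]#[O+:6]`

The pair shown is made of two reactions of a single class: from left to right as drawn, a loss of carbon monoxide from a furan-2,3-dione to an alpha-oxoketene each time.

Only one thing separates the two drawings: the aryl group on C10, a 2-chlorophenyl group in the 2-chlorophenyl member and a 4-acetylphenyl group in the 4-acetylphenyl member. On the left-hand side of each reaction stands a single molecule, a five-membered ring of C1, C2, C3, C10 and O8, with carbonyl oxygens O6 on C1 and O5 on C2 and a chlorine on C3. On the right-hand side stand two molecules: carbon monoxide, made of C1 and O6, and an open-chain alpha-oxoketene that holds the remaining atoms, with a ketone at C10 and a ketene made up of C3, C2 and O5.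

The bond changes read alike for the two members. O8-C1 and C1-C2 are gone on the right-hand side, so the ring is gone as well. No pair of atoms that is unbonded on the left is bonded on the right. O8-C10 rises to a double bond, C2-C3 rises to a double bond, C3-C10 drops to a single bond, and C1-O6 rises to a triple bond.

On each side of both reactions the aryl ring is bonded directly to C10, an atom whose bonds change: a ring carbon on the left, the ketone carbon on the right. Within the group, the chlorine of the 2-chlorophenyl group stands ortho to the carbon bonded to C10, and the acetyl of the 4-acetylphenyl group stands para to it.

One definition serves both members: right-hand side less left-hand side, taken between the separate, relaxed molecules of the two sides; lower means more negative or less positive, and a lower member is named only where the two differ by more than 1.0 kcal/mol; the level B3LYP-D3(BJ)/def2-SVP and the gas phase are common to the four reaction energies; structures are not part of the comparison: reactants and products are those of B3LYP-D3(BJ)/def2-SVP, and so are the harmonic frequencies; in the free energies the temperature is 298.15 K and each molecule is an ideal gas at 1 atm; both reactions split one molecule into two; the entropy gained with the new free motion enters only the free energy, with a minus sign.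

The 2-chlorophenyl member's reaction energy in electronic energy amounts to 25.8 kcal/mol, the 4-acetylphenyl member's to 28.8 kcal/mol, so that the 2-chlorophenyl member lies 3.0 kcal/mol lower.

For the reaction energy in free energy the calculation returns 10.0 kcal/mol for the 2-chlorophenyl member and 13.1 kcal/mol for the 4-acetylphenyl member; the 2-chlorophenyl member's reaction energy is the lower of the two, by 3.1 kcal/mol.

Subtracting the 2-chlorophenyl member's reaction energy from the 4-acetylphenyl member's gives the energy of a formal exchange: the 4-acetylphenyl member's reaction forwards, the 2-chlorophenyl member's backwards.

As the kind of energy changes, the 2-chlorophenyl member's reaction energy shifts by -15.8 kcal/mol, the 4-acetylphenyl member's by -15.7 kcal/mol; the difference was +3.0 kcal/mol and becomes +3.1 kcal/mol: a change of 0.1 kcal/mol.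

From 235 reactions of this class 341 pairs were formed and counted: this change of the kind of energy shifts a reaction energy by 15.7 kcal/mol and the difference within a pair by 0.3 kcal/mol, median sizes; in eight pairs out of ten the difference changes by at most 0.6 kcal/mol; a lower member is named in electronic energy in 196 pairs; in free energy that member stays lower in 188, gives way in none, and the call is too close in 8; this pair is part of that count.

In the case of one more pair from this class, estimate the difference in free energy by the one in electronic energy; eight times out of ten the two lie within 0.6 kcal/mol; of the 196 ranked pairs the ranking survives in 188; one reaction energy alone shifts by 15.7 kcal/mol in the median, at least double the 0.3 kcal/mol of a difference; what is measured is the change of the kind of energy, not the error of the harmonic treatment.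

This pair's own difference changes by 0.1 kcal/mol between the two settings, within the rule's 0.6 kcal/mol; and the 2-chlorophenyl member keeps the lower reaction energy from electronic energy to free energy.

How often such an estimate holds was counted on some computed cases of the class; for further cases it may hold less often.

B3LYP-D3(BJ)/def2-SVP puts the electronic reaction energies too high: on the same geometries ωB97M-V/def2-TZVP gives +18.1 kcal/mol for the 2-chlorophenyl member and +20.1 kcal/mol for the 4-acetylphenyl member.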